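Student: How does this open chain become a ring, and where along its path does the transition state stand?

Tutor: Let us start at the reactant end of the path, with the chain still open, and read the drawing slowly. The step as drawn is `C[Si](C)(C)C[C:5]#[N+:6][CH-:7]/[CH:1]=[N:8]/C>>C[Si](C)(C)C[c:5]1[n:8](C)[cH:1][cH:7][n:6]1`. As drawn, from left to right, this step is a ring closure of a C-imidoyl nitrile ylide to an imidazole.

Take the left side atom by atom, following the labels. C5 carries a methylene group, and that methylene holds a silicon atom with three methyl groups. C5 is triple-bonded to N6, which bears the formal plus charge. N6 is joined to C7, a carbon with one hydrogen and the formal minus charge. C7 is joined to C1, which also has one hydrogen, and C1 is double-bonded to N8. N8 carries a methyl group. So the chain runs through C5, N6, C7, C1 and N8, with C5 at one end and N8 at the other.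

Now the right side. The ring there has five atoms, and the formal charges are gone. One new bond is drawn: C5-N8 forms, and that closes the ring. The drawing also shows other bonds changing. C1-N8 drops to a single bond. C7-C1 rises to a double bond. C5-N6 is triple on the left and double in the ring on the right.

Keep those atoms in mind as we walk the path. Here the level is B3LYP-D3(BJ)/def2-SVP in the gas phase, energies are told in electronic energy and a barrier is measured from the minimum at the reactant end of the path, save where something else is named. Charges are IAO charges and bond orders are Wiberg bond orders in the IAO basis.

Our first task is to place the top of the path. Where does the transition state lie? 30% of the stretch of the path in which the bonds change lies before the transition state. Look now at the gap between C5 and N8. 30% into the stretch of the path in which the bonds change, the electronic energy at B3LYP-D3(BJ)/def2-SVP in the gas phase stands at 5.1 kcal/mol above the minimum at the reactant end of the path; C5-N8 is 2.40 Å long (bond order 0.28).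

How high is the climb? The calculation puts it at a barrier of 5.1 kcal/mol at B3LYP-D3(BJ)/def2-SVP in the gas phase, in electronic energy, above the minimum at the reactant end of the path. Beside that value stands a barrier of 2.9 kcal/mol at ωB97M-V/def2-TZVP//B3LYP-D3(BJ)/def2-SVP in the gas phase, in electronic energy, above the minimum at the reactant end of the path. The path has a single stage.

How far has the forming bond come at the transition state? Early or late is judged here by the bond order: the forming bond has come 17% of its way at the transition state (early under 40%, late over 60%), which makes it early; the place on the way, in per cent of the stretch, is a second measure. Where along the stretch is C5-N8 halfway through its change? C5-N8 is half changed at 61% of the stretch of the path in which the bonds change.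

Keep your eye on C5-N8. 96% into the stretch of the path in which the bonds change, the electronic energy at B3LYP-D3(BJ)/def2-SVP in the gas phase stands at 29.6 kcal/mol below the minimum at the reactant end of the path; C5-N8 is 1.48 Å long (bond order 1.14). The path goes on beyond the point at 96% of that stretch: the energy there is still 24.2 kcal/mol above the minimum at the product end of the path. Over the whole step the calculation finds a -53.8 kcal/mol reaction energy at B3LYP-D3(BJ)/def2-SVP in the gas phase, in electronic energy, between the minima at the two ends of the path. With the geometries unchanged, a better level, ωB97M-V/def2-TZVP, gives this step a reaction energy of -62.6 kcal/mol.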